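I start with what is drawn. The dipole is `CC[C:7]#[N+:5][O-:3]`: an ethyl group sits on C7, then comes N5, then O3 with its formal negative charge. The alkyne is `COC(=O)[C:9]#[C:8]C(F)(F)F`: C8 carries the trifluoromethyl group, C9 carries the ester group. C7-C8 forms and O3-C9 forms. That gives `CCc1noc(C(=O)OC)c1C(F)(F)F`, a ring of five atoms as drawn.

What would one expect from the structures alone? The forecaster reasoned that the two groups on the alkyne should pull its empty orbital down. It thought that this would make the alkyne a good partner for the carbon end of the dipole. The forecaster judged the ethyl group to be a mild help. It concluded that the barrier should come out below that of a plain alkyne. For the reaction energy, the forecaster argued that two pi bonds would be traded for two sigma bonds. It expected the new ring to add further stability, and it expected a strongly negative value.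

Now I need an energy, and a convention for it: energies are given in electronic energy at ωB97M-V/def2-TZVP//B3LYP-D3(BJ)/def2-SVP in the gas phase, unless something else is named, and a barrier is counted from the separated molecules. For this saddle point the calculation finds a barrier in electronic energy above the separated molecules at ωB97M-V/def2-TZVP//B3LYP-D3(BJ)/def2-SVP in the gas phase that comes to 8.3 kcal/mol. On the height of the climb, the blind forecast of 12.0 kcal/mol for the barrier in electronic energy above the separated molecules at ωB97M-V/def2-TZVP//B3LYP-D3(BJ)/def2-SVP in the gas phase was 3.7 kcal/mol too high. Across the whole step I get a reaction energy of -89.6 kcal/mol in electronic energy between the separate, relaxed molecules of the two sides at ωB97M-V/def2-TZVP//B3LYP-D3(BJ)/def2-SVP in the gas phase. The blind forecast of -70.0 kcal/mol for the reaction energy in electronic energy between the separate, relaxed molecules of the two sides at ωB97M-V/def2-TZVP//B3LYP-D3(BJ)/def2-SVP in the gas phase was 19.6 kcal/mol too high.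

That is one number for the barrier. I go on through the kinds of energy. Zero-point energy comes next: going from electronic energy to electronic energy with zero-point energy at B3LYP-D3(BJ)/def2-SVP in the gas phase moves the barrier, counted from the separated molecules, by 0.7 kcal/mol, which counts as about the same. Then enthalpy: going from electronic energy to enthalpy at B3LYP-D3(BJ)/def2-SVP in the gas phase moves the barrier, counted from the separated molecules, by 0.3 kcal/mol, which counts as about the same. Free energy is the next stop, and here I have a barrier in free energy (harmonic, 1 atm) above the separated molecules at ωB97M-V/def2-TZVP//B3LYP-D3(BJ)/def2-SVP in the gas phase that comes to 23.2 kcal/mol. With the low modes treated differently, the same saddle point has a barrier in free energy (low modes after Grimme, 1 atm) above the separated molecules at ωB97M-V/def2-TZVP//B3LYP-D3(BJ)/def2-SVP in the gas phase that comes to 23.3 kcal/mol.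

The standard state is the agreed concentration or pressure at which every species is counted when a free energy is quoted. I change it and keep the harmonic treatment. The result is a barrier in free energy (harmonic, 1 M) above the separated molecules at ωB97M-V/def2-TZVP//B3LYP-D3(BJ)/def2-SVP in the gas phase that comes to 21.3 kcal/mol.

Last question: from where do I count? I move the starting point and arrive at a barrier in electronic energy above the complex of the two partners at ωB97M-V/def2-TZVP//B3LYP-D3(BJ)/def2-SVP in the gas phase that comes to 14.5 kcal/mol. The free energy from that same zero is a barrier in free energy (harmonic, 1 atm) above the complex of the two partners at ωB97M-V/def2-TZVP//B3LYP-D3(BJ)/def2-SVP in the gas phase that comes to 17.6 kcal/mol. How far apart do the two zeros lie at the level of the geometry? There, counted from the complex of the two partners the barrier in electronic energy at B3LYP-D3(BJ)/def2-SVP in the gas phase is 8.7 kcal/mol higher than counted from the separated molecules. One caution: in a basis of this size each partner borrows the other's basis functions once the two are close, which lowers the complex and the transition state by a few kcal/mol against the separated molecules (basis-set superposition).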